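`COC(=O)[C:8]1=[C:3](OC)[CH2:4][O:1][C:5](=O)[CH2:6]1>>COC(=O)[C:8]([C:3](OC)=[CH2:4])=[CH2:6].O=[C:5]=[O:1]`

`CO[C:3]1=[C:8](O[Si](C)(C)C)[CH2:6][C:5](=O)[O:1][CH2:4]1>>CO[C:3]([C:8](O[Si](C)(C)C)=[CH2:6])=[CH2:4].O=[C:5]=[O:1]`

The two reactions shown share their class: either one, taken from left to right as drawn, is a retro-hetero-Diels-Alder loss of carbon dioxide from a 3,6-dihydro-2-pyranone to a diene.

Single change between the two structures: the methoxycarbonyl member has a methoxycarbonyl group where the trimethylsiloxy member has a trimethylsiloxy group. Left-hand side of each member: one molecule, built on a six-membered ring. Right-hand side of each member: two molecules, an open-chain diene and carbon dioxide. Going round the ring: O1, the carbonyl carbon C5, the methylene carbon C6, then C8, C3, the methylene carbon C4, and back to O1.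

The bond changes are the same in both members. C6-C5 breaks and C4-O1 breaks, which opens the ring and leaves C5 and O1 in the carbon dioxide. C6-C8 rises to a double bond, C3-C4 rises to a double bond, and O1-C5 rises to a double bond, while C8-C3 drops to a single bond. The diene chain runs C6, C8, C3, C4, with C6 and C4 as its methylene ends.

The changed group sits directly on C8 on both sides, an atom whose bonds change. On the left, C8 is a ring carbon next to C6, the atom that parts from C5. On the right, C8 is an inner carbon of the diene chain. The methoxycarbonyl group is attached through its carbonyl carbon, the trimethylsiloxy group through its oxygen.

Which member has the lower, that is the more negative, reaction energy is said only for differences above 1.0 kcal/mol; the structures of reactants and products were optimised once, at B3LYP-D3(BJ)/def2-SVP, and both levels use them; both reaction energies are defined alike: the difference between the separate, relaxed molecules of the two sides, with the left-hand side subtracted; the reaction energies compared are electronic ones, for the gas phase.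

Taken at M06-2X/def2-TZVP, the reaction energy is -0.9 kcal/mol in the methoxycarbonyl member's case and -4.3 kcal/mol in the trimethylsiloxy member's, so that the trimethylsiloxy member lies 3.4 kcal/mol lower.

At ωB97M-V/def2-TZVP the reaction energy of the methoxycarbonyl member is -0.2 kcal/mol and that of the trimethylsiloxy member -3.7 kcal/mol; the trimethylsiloxy member's reaction energy is the lower of the two, by 3.5 kcal/mol.

The trimethylsiloxy member's reaction energy less the methoxycarbonyl member's equals the energy of an exchange on paper, in which the trimethylsiloxy member's reaction runs forwards and the methoxycarbonyl member's backwards.

Between M06-2X/def2-TZVP and ωB97M-V/def2-TZVP the shifts in reaction energy are +0.7 kcal/mol for the methoxycarbonyl member, +0.6 kcal/mol for the trimethylsiloxy member; the difference reads -3.4 kcal/mol at M06-2X/def2-TZVP and -3.5 kcal/mol at ωB97M-V/def2-TZVP and so changes by 0.1 kcal/mol.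

In this class, where 387 pairs of 306 reactions are counted, signs aside, the median is 0.3 kcal/mol for a reaction energy's shift and 0.3 kcal/mol for a difference's change, and 0.6 kcal/mol bounds the change in eight pairs out of ten; ranking is possible at M06-2X/def2-TZVP for 272 pairs: at ωB97M-V/def2-TZVP the ranking comes out the same in 255, opposite in none, too close to call in 17; this pair is part of that count.

Given a further pair from this class, the difference at ωB97M-V/def2-TZVP can be put equal to the one at M06-2X/def2-TZVP, a rule that is off by 0.6 kcal/mol or less eight times out of ten; the lower member stays the lower in 255 of 272 pairs that can be ranked; for a single reaction energy the median shift, 0.3 kcal/mol, is not above the 0.3 kcal/mol by which a difference changes; the counts compare one setting with the other and give no verdict on either level.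

This pair: a change of 0.1 kcal/mol in the difference, within the 0.6 kcal/mol that covers eight pairs in ten; at M06-2X/def2-TZVP as at ωB97M-V/def2-TZVP, the lower reaction energy belongs to the trimethylsiloxy member.

How often such an estimate holds was counted on some computed cases of the class; for further cases it may hold less often.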